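On seeing `c1c(/C=C/C(c2ccc3c(C=CC(O3)(C)C)[c:2]2[O-:8])=O)ccc(c1)[N+]([O-])=O.C[CH2:1][Br:4]>>CC1(Oc2ccc(C(/C=C/c3ccc(cc3)[N+](=O)[O-])=O)[c:2]([O:8][CH2:1]C)c2C=C1)C.[Br-:4]`, the forecaster thought of a backside attack by O8 on C1, with bromide leaving on the opposite side. The step is a displacement of halide from an alkyl halide by an aryloxide. The substrate is an aryloxide with O8 on C2. The ring carbon beside C2 bears a ketone, joined through a carbon-carbon double bond to a nitrophenyl ring. The other neighbour of C2 belongs to a fused six-membered ring that holds one oxygen and a carbon with two methyl groups. As drawn, O8-C1 forms and C1-Br4 breaks.

The forecaster judged the aryloxide a poor nucleophile for an anion. The forecaster reasoned that the charge on O8 was spread into the ring and onto the ketone. It reasoned that attack would have to pull that charge back onto O8 at a cost. The methyl group on C1 should hinder the approach a little. The forecaster expected a step close to thermoneutral. It concluded that weak driving force and a soft nucleophile should both push the barrier up. The forecaster pictured a slightly late transition state with C1-Br4 stretched from its normal length. It expected O8-C1 to remain longer than a finished ether bond.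

How high is the step in the calculation? Both energies and geometries rest on a neural network potential named OrbMol v2. For everything below, gas-phase electronic energy is meant, measured from the complex of both partners, save where noted. The step has a 19.6 kcal/mol barrier. The blind forecast of 21.0 kcal/mol for the barrier was 1.4 kcal/mol too high. The barrier rests on one initial conformer.

Next come the bonds at the transition state. GFN2-xTB yielded the Wiberg bond orders and the charges. The computation shows a bond order of 0.31 for O8-C1 at the saddle point, a bond order of 0.50 for C1-Br4 and a bond order of 1.33 for C2-O8.

Now the lengths, bromine side to begin with. In the reactant, bromoethane has C1-Br4 measuring 1.97 Å in the path's first minimum. The computed saddle point shows a C1-Br4 length of 2.49 Å at the transition state. The forecast of 2.42 Å for C1-Br4 was 0.07 Å too short.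

On the oxygen side, the product ether has O8-C1 at 1.45 Å in the path's last minimum. The saddle point has an O8-C1 length of 2.02 Å at the transition state. The forecast of 2.02 Å for O8-C1 came out right to the printed digit. The potential approximates ωB97M-V in def2-TZVPD.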